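What happens in the step `CC[C:3]1=[C:8](C(=O)OC)[C:5](=[O:7])[C:4](=[O:10])[N:1]1C>>CC/[C:3]([C:8](C(=O)OC)=[C:5]=[O:7])=[N:1]\C.[C-:4]#[O+:10]`: which bonds change, how high is the barrier, and what does the transition state look like?

The forecaster pictured the ring carbonyl carbon C4 leaving with its oxygen O10 as carbon monoxide. The step drawn here, read from left to right, is a loss of carbon monoxide from a pyrrole-2,3-dione to an imidoylketene. The ring of the reactant has five atoms. N1 carries a methyl group, C3 an ethyl group and C8 the ester group, and C4 and C5 are neighbouring carbonyl carbons. N1-C4 and C4-C5 break. N1-C3 rises to a double bond, C8-C3 drops to a single bond, C5-C8 rises to a double bond and C4-O10 rises to a triple bond. C4 and O10 go off as carbon monoxide, and the ketene unit stands at C5 and O7.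

The forecaster reasoned that the lone pair of N1 would stiffen the amide-like N1-C4 bond and that this bond should be the more reluctant of the two to give way. It reasoned that the link C4-C5 between two carbonyl carbons should be weak and should stretch furthest. The forecaster expected C4-C5 to be clearly elongated at the transition state and N1-C4 to be stretched less. The forecaster argued that the release of a small stable molecule and the gain in conjugation should make a central transition state likely. The forecaster assumed that the step would need heating and that it would still proceed thermally, and it judged the barrier from that.

Now the energies. Energies are given in free energy (low modes after Grimme, 1 M) at ωB97M-V/def2-TZVP//B3LYP-D3(BJ)/def2-SVP in the gas phase, unless something else is named, and a barrier is counted from the reactant at its lowest located minimum. The overall balance of the step is a 17.1 kcal/mol reaction energy in free energy (low modes after Grimme, 1 M) between the separate, relaxed molecules of the two sides at ωB97M-V/def2-TZVP//B3LYP-D3(BJ)/def2-SVP in the gas phase. The climb comes out as a 41.7 kcal/mol barrier in free energy (low modes after Grimme, 1 M) above the reactant at its lowest located minimum at ωB97M-V/def2-TZVP//B3LYP-D3(BJ)/def2-SVP in the gas phase. The blind forecast of 31.0 kcal/mol for the barrier in free energy (low modes after Grimme, 1 M) above the reactant at its lowest located minimum at ωB97M-V/def2-TZVP//B3LYP-D3(BJ)/def2-SVP in the gas phase was 10.7 kcal/mol too low.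

How many stages does the path have? The path has a single stage, and its saddle point has a single imaginary frequency of 244i cm-1.

Next come the two breaking bonds, one at a time. For the bond to nitrogen, the optimised structures have N1-C4 measuring 1.40 Å at the reactant end of the path and N1-C4 measuring 2.08 Å at the transition state. The forecast of 1.75 Å for N1-C4 was 0.33 Å too short.

The bond between the two carbonyl carbons is the other one. Here the calculation has C4-C5 measuring 1.57 Å at the reactant end of the path and C4-C5 measuring 2.32 Å at the transition state. The forecast of 2.05 Å for C4-C5 was 0.27 Å too short.

The motion across the saddle point is shared between the pair. Of the stretching of the two breaking bonds in the imaginary mode, C4-C5 makes up 59%.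

The electrons are the next thing to look at. Bond orders are Wiberg bond orders in the IAO basis and charges are IAO charges, at B3LYP-D3(BJ)/def2-SVP. Of the two breaking bonds, the bond order of C4-C5 at the transition state, 0.21, is smaller than that of N1-C4, 0.33. At the nitrogen end of the remaining chain, the saddle point shows N1-C3 with a bond order of 1.71 at the transition state beside C8-C3 with a bond order of 1.09. The ketene end has C5-C8 with a bond order of 1.41 and C5-O7 with a bond order of 2.08. The departing unit has C4-O10 with a bond order of 2.31.

The charges come in pairs, one value for each end of the comparison. For the departing carbon, the calculation has C4 with a charge of 0.38 e at the reactant end of the path and C4 with a charge of 0.16 e at the transition state. For the ring nitrogen, the pair is N1 with a charge of -0.15 e at the reactant end of the path and N1 with a charge of -0.23 e at the transition state. For the neighbouring carbonyl carbon, the pair is C5 with a charge of 0.31 e at the reactant end of the path and C5 with a charge of 0.48 e at the transition state.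

What remains is the position of the saddle point on the path. The two breaking bonds have a synchronicity of 0.97 at the transition state. N1-C4 has made 71% of its change in bond order at the transition state, and C4-C5 has made 76% of its change in bond order. On average the two breaking bonds stand at 73% of their change in bond order. The blind forecast that the transition state would be central does not hold: the transition state is late.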